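Which groups stand at the reacting atoms? The azide `C[N:3]=[N+:5]=[N-:6]` has a methyl group on N3 and a bare terminal atom N6, with N5 between them. The alkene `CCOC(=O)[CH:8]=[C:1](C)C` has the ethoxycarbonyl group and a hydrogen on C8, and two methyl groups on C1.

Which bonds can close the ring? Each end of the azide can meet either alkene carbon, and each pairing gives a ring of five atoms. One path is named ethoxycarbonyl-bearing carbon at substituted nitrogen: `C[N:3]=[N+:5]=[N-:6].CCOC(=O)[CH:8]=[C:1](C)C>>CCOC(=O)[C@@H:8]1[N:3](C)[N:5]=[N:6][C:1]1(C)C`. Here N3-C8 and N6-C1 form, and the product is `CCOC(=O)[C@@H:8]1[N:3](C)[N:5]=[N:6][C:1]1(C)C`. The other path is named ethoxycarbonyl-bearing carbon at terminal nitrogen. Here N3-C1 and N6-C8 form, and the product is `CCOC(=O)[C@H:8]1[N:6]=[N:5][N:3](C)[C:1]1(C)C`. On both paths C1-C8 and N3-N5 drop to single bonds.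

What would one expect from the structures alone? The forecaster reasoned that the ester group would pull density out of the double bond and leave C1 as the accepting carbon. It reasoned, mistakenly, that the azide would donate mainly through N6, whereas the nucleophilic end of an azide is the substituted nitrogen, here N3. On that mistaken premise, the pairing of N6 with C1 should be the better match. The forecaster argued that N3 and its methyl group would meet the two methyl groups of C1 on the rival path. At C8, N3 would find a hydrogen and the flat ester group. The forecaster thought that these two arguments would point the same way. The forecaster expected that the path joining N3 to C8 would have the lower barrier, and it judged that the rival would lie clearly above it.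

Here the level is ωB97M-V/def2-TZVP//B3LYP-D3(BJ)/def2-SVP in the gas phase, energies are told in electronic energy and a barrier is measured from the separated molecules, save where something else is named. The blind forecast that the ethoxycarbonyl-bearing carbon at substituted nitrogen path would have the lower barrier does not hold: the barrier in electronic energy above the separated molecules at ωB97M-V/def2-TZVP//B3LYP-D3(BJ)/def2-SVP in the gas phase on the ethoxycarbonyl-bearing carbon at substituted nitrogen path, 20.0 kcal/mol, is higher than that on the ethoxycarbonyl-bearing carbon at terminal nitrogen path, 18.3 kcal/mol. On the size of the gap, the blind forecast of 3.0 kcal/mol for the gap by which the ethoxycarbonyl-bearing carbon at substituted nitrogen path would lie below the other, both barriers taken in electronic energy above the separated molecules at ωB97M-V/def2-TZVP//B3LYP-D3(BJ)/def2-SVP in the gas phase, came out 4.7 kcal/mol too large.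

What do the two transition states look like? In each the reacting atoms form a ring of five atoms, and the carbonyl group on C8 stands s-cis. The optimised structures give one pair of forming bonds for each path. N6-C8 at the transition state of the ethoxycarbonyl-bearing carbon at terminal nitrogen path, 2.20 Å, is longer than N3-C1, 2.08 Å. N6-C1 at the transition state of the ethoxycarbonyl-bearing carbon at substituted nitrogen path, 2.05 Å, is shorter than N3-C8, 2.16 Å.

How do the two barriers stand against each other? In the calculation, the barrier in electronic energy above the separated molecules at ωB97M-V/def2-TZVP//B3LYP-D3(BJ)/def2-SVP in the gas phase of the ethoxycarbonyl-bearing carbon at substituted nitrogen path lies 1.7 kcal/mol above that of the ethoxycarbonyl-bearing carbon at terminal nitrogen path. The ethoxycarbonyl-bearing carbon at terminal nitrogen path is favoured over the ethoxycarbonyl-bearing carbon at substituted nitrogen path, of the paths computed.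

The next question concerns the progress of the forming bonds. Bond orders are Wiberg bond orders in the IAO basis, at B3LYP-D3(BJ)/def2-SVP. Taking both saddle points in turn, the mean share of their change in bond order that the two forming bonds have made at the transition state of the ethoxycarbonyl-bearing carbon at terminal nitrogen path, 36%, and that at the transition state of the ethoxycarbonyl-bearing carbon at substituted nitrogen path, 38%, are about the same. The transition state is early in both paths.

How evenly do the two bonds of each path form? The saddle points show a synchronicity of 0.94 at the transition state of the ethoxycarbonyl-bearing carbon at terminal nitrogen path and a synchronicity of 0.89 at the transition state of the ethoxycarbonyl-bearing carbon at substituted nitrogen path. N3-C1 and N6-C8 are about equally far along at the transition state of the ethoxycarbonyl-bearing carbon at terminal nitrogen path.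

What of the two products? The reaction energy in electronic energy between the separate, relaxed molecules of the two sides at ωB97M-V/def2-TZVP//B3LYP-D3(BJ)/def2-SVP in the gas phase on the ethoxycarbonyl-bearing carbon at terminal nitrogen path, -27.1 kcal/mol, is higher than that on the ethoxycarbonyl-bearing carbon at substituted nitrogen path, -30.7 kcal/mol.

One more pair of barriers remains to be placed beside the gap. Taking them in turn, the barrier in electronic energy above the separated molecules at B3LYP-D3(BJ)/def2-SVP in the gas phase on the ethoxycarbonyl-bearing carbon at terminal nitrogen path, 12.9 kcal/mol, is lower than that on the ethoxycarbonyl-bearing carbon at substituted nitrogen path, 14.4 kcal/mol.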